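What does the step `C[CH3:2].C=[C:3](N)[N:5](C)O>>C[NH:5]O.C=[C:3](N)[CH2:2]C` change, and how far and which way is its barrier corrected, with what margin for a further step of its class? The ring of four atoms in which the bonds change at the saddle point runs through C2, H2, N5 and C3. In this step, as in every member of its class, a carbon-carbon bond forms, a hydrogen-nitrogen bond forms, a carbon-hydrogen bond breaks and a carbon-nitrogen bond breaks; the members are steps that start from two molecules, all from a public data set and recomputed here. For the class it counts which bonds change and which of them share an atom, nothing else in the molecules; no member has more than 10 non-hydrogen atoms. One molecule is ethane, in which C2 carries a methyl group and three hydrogens, H2 among them. The other is an alkene: C3 is doubly bonded to a terminal methylene group and also carries an amino group and N5. N5 carries a methyl group and a hydroxy group beside its bond to C3, and it has no hydrogen. C3 has no hydrogen either, and C2 is the only reacting carbon that bears one. C2-H2 breaks and N5-H2 forms; in the same step N5-C3 breaks and C3-C2 forms. The products are two molecules: a hydroxylamine in which N5 bears the former H2 in place of C3, and an alkene in which C3 bears an ethyl group, attached through the new C3-C2 bond, in place of N5. In this class two molecules meet at the saddle point; level, geometries and harmonic frequencies: B3LYP-D3(BJ)/def2-SVP, gas phase; both barriers count from the separated molecules. Zero-point energy is what a molecule's vibrations keep at absolute zero; a barrier takes in its change from starting point to saddle point. The electronic barrier of this step, 76.8 kcal/mol, becomes 76.3 kcal/mol with zero-point energy: the correction amounts to -0.5 kcal/mol. Among 130 steps of this class the correction runs from -2.6 kcal/mol to -0.4 kcal/mol in four cases of five, with -1.6 kcal/mol as its median; the step told here lies inside that range. The rule to carry over: electronic barrier less 1.6 kcal/mol gives the barrier with zero-point energy, within 1.2 kcal/mol for at least four in five counted steps. What the median correction gives here, 75.2 kcal/mol, misses the computed 76.3 kcal/mol by 1.1 kcal/mol: inside the margin.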